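`FC(F)(F)OC/[C:5](=[O+:7]/[O-:4])[CH2:3]OC(F)(F)F>>FC(F)(F)OC/[C:5]([O:7][OH:4])=[CH:3]/OC(F)(F)F`

`CC(=O)OCC/[C:5]([CH2:3]COC(C)=O)=[O+:7]/[O-:4]>>CC(=O)OCC/[C:5](=[CH:3]/COC(C)=O)[O:7][OH:4]`

Read from left to right, both reactions drawn here are of one class: each is a 1,4-shift of a hydrogen from the syn alkyl group of a carbonyl oxide to its end oxygen.

What stays the same in the trifluoromethoxy member and the acetoxymethyl member is the reacting core. Each reactant is a carbonyl oxide: C5 is double-bonded to O7, O7 carries a formal plus charge and is joined to the end oxygen O4, which carries a formal minus charge. C5 also holds C3, a carbon with two hydrogens, and H3 is the hydrogen that shifts. In both reactions H3-O4 forms and H3-C3 breaks. C3-C5 rises to a double bond and C5-O7 drops to a single bond. The formal charges are gone in the drawn products.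

The group that is changed stands on C3, an atom that loses a bond, and also on the second arm of C5. In the trifluoromethoxy member, C3 bears an oxygen that leads to a carbon with three fluorines. In the acetoxymethyl member, C3 bears a methylene joined to the oxygen of an acetate ester. The second arm on C5 takes no part in the bond changes; it is a methylene carrying the same group as C3, so each reactant is symmetric as drawn.

Each product is a vinyl hydroperoxide: C5 bears the chain of O7, O4 and H3, and C3 keeps one hydrogen and its group.

Either member's barrier starts from the reactant at its lowest located minimum; the energies at both levels rest on the geometries optimised at B3LYP-D3(BJ)/def2-SVP; every barrier below is an electronic energy in the gas phase; a gap is called only where it is larger than 1.0 kcal/mol.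

At B3LYP-D3(BJ)/def2-SVP one finds a barrier of 26.4 kcal/mol for the trifluoromethoxy member and of 17.3 kcal/mol for the acetoxymethyl member: the acetoxymethyl member has the lower one, by 9.1 kcal/mol.

At ωB97M-V/def2-TZVP, the trifluoromethoxy member has a barrier of 25.6 kcal/mol and the acetoxymethyl member one of 16.8 kcal/mol: the acetoxymethyl member has the lower one, by 8.8 kcal/mol.

Between B3LYP-D3(BJ)/def2-SVP and ωB97M-V/def2-TZVP the two barriers move by -0.8 kcal/mol (the trifluoromethoxy member) and -0.5 kcal/mol (the acetoxymethyl member); taken as the acetoxymethyl member's barrier less the trifluoromethoxy member's, the gap is -9.1 kcal/mol at B3LYP-D3(BJ)/def2-SVP and -8.8 kcal/mol at ωB97M-V/def2-TZVP, a move of 0.3 kcal/mol.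

Across 82 counted pairs of 38 reactions in this class, the median size of a barrier's move is 0.4 kcal/mol, that of a gap's move 0.7 kcal/mol; 1.2 kcal/mol or less holds for eight of ten gaps; 54 of the pairs have a gap that is called at B3LYP-D3(BJ)/def2-SVP: at ωB97M-V/def2-TZVP the order is kept in 50 of these, turned round in none and too close to call in 4; the count holds this pair too.

When a further pair of the class is taken up, the gap at ωB97M-V/def2-TZVP is usually found within 1.2 kcal/mol of the gap at B3LYP-D3(BJ)/def2-SVP; a single barrier moves no further here than a gap: 0.4 kcal/mol in the median against 0.7 kcal/mol; how true either level is lies outside these numbers.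

This pair's own move of the gap, 0.3 kcal/mol, lies within the 1.2 kcal/mol of eight in ten; the pair's order holds: the acetoxymethyl member has the lower barrier at B3LYP-D3(BJ)/def2-SVP and at ωB97M-V/def2-TZVP.

How often such an estimate holds was counted on some computed cases of the class; for further cases it may hold less often.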